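Which bonds have to be made and broken, atom by atom, in `COc1ccccc1[C@@H:3]([CH3:8])[O:5][CH:7]=[O:1]>>COc1ccccc1[CH:3]=[CH2:8].[O:5]=[CH:7][OH:1]`?

The step drawn here, read from left to right, is an ester pyrolysis (syn elimination of an acid from a carboxylic or carbonic ester).

One bond forms: H8-O1. Two bonds break: H8-C8 and C3-O5. Read by its labels, the hydrogen H8 starts on the carbon C8 and ends on the oxygen O1, while the oxygen O5 parts from the carbon C3. No other atom changes its partners.

What happens to the bonds that survive? Three of them link the reacting atoms on both sides of the arrow, and all three change their drawn order. C8-C3 rises to a double bond. O5-C7 rises to a double bond. C7-O1 drops to a single bond.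

What is the starting molecule? The reactant `COc1ccccc1[C@@H:3]([CH3:8])[O:5][CH:7]=[O:1]` is a formate ester. O5 is its ester oxygen, joining C3 to the formyl carbon C7, and O1 is its carbonyl oxygen, drawn double to C7.

What comes out? Two neutral molecules leave the step. One is `[CH2:8]=[CH:3]c1ccccc1OC`, a styrene with a methoxy group on its benzene ring. The other is `[O:5]=[CH:7][OH:1]`, formic acid. The two oxygens have traded roles in that acid: O5 is now the carbonyl oxygen, and O1 is the hydroxyl oxygen that carries the former H8.

What does each reacting atom bear? C3 carries one hydrogen, the methyl carbon C8, the oxygen O5 and the benzene ring, and it is a stereocentre as drawn. In the alkene, C3 is a vinyl carbon with one hydrogen and the same ring. The methoxy group sits on the ring carbon next to the one that holds C3. C8 starts as a methyl group, with H8 as one of its three hydrogens, and ends as a methylene end. C7 carries a single hydrogen on both sides of the arrow, and that hydrogen takes no part in the step.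

How do these atoms connect while the bonds change? At the saddle point the reacting atoms form a ring of six atoms, running through H8, O1, C7, O5, C3 and C8 and back to H8.

A bond's progress is the share made of its change in Wiberg bond order from end to end of the path; the energies, electronic, in the gas phase, at B3LYP-D3(BJ)/def2-SVP, count from the minimum at the reactant end of the path. The barrier comes to 37.8 kcal/mol, the reaction energy to +3.4 kcal/mol. The saddle point has H8-O1 at 1.43 Å (bond order 0.27), H8-C8 at 1.24 Å (bond order 0.56) and C3-O5 at 2.23 Å (bond order 0.22).

There the three forming and breaking bonds have come 50% of their way on the mean; in its class, 68 steps computed alike, the median is 53% and eight of ten lie between 50% and 55%: this step lies at the lower edge of that span, within a point of its end. Cut in two at their median reaction energy, +9.2 kcal/mol, these steps part so: the less uphill half has its saddle points at a median of 52%, the other half at 54%: 2 points apart, the less uphill half the less far along, but step by step the tie is weak (a correlation of +0.36 between reaction energy and progress; under +0.50): in this class the two halves do not part clearly; this step is of the less uphill half. Beside two other classes computed alike, from the most downhill on, each with its median reaction energy and the median of how far the bonds have come at its saddle points: a 1,3-dipolar cycloaddition of a nitrile imine to an alkyne, 151 steps: -107.7 kcal/mol, 15%; a cycloreversion of a primary ozonide to a carbonyl oxide and a carbonyl compound, 32 steps: -10.1 kcal/mol, 54%; this step's class, 68 steps: +9.2 kcal/mol, 53%. In this step's class the bonds have come within 3 points of the class's median in eight of ten or more of the steps: so much to allow for on a next step of the class.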